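The bonds to be made and broken can be read from the labelled reaction `C[CH2:5][S:6][S@@:1](C)=[O:2]>>C[CH:5]=[S:6].C[S:1][OH:2]`. The step drawn here, read from left to right, is a syn elimination of a thiosulfinate over five centres, giving a thiocarbonyl compound and a sulfenic acid. On the left stands a single molecule, `C[CH2:5][S:6][S@@:1](C)=[O:2]`, in which an ethyl group sits on S6 and the S6-S1 bond links that sulfur to S1, the sulfur that bears the oxygen O2. On the right stand two molecules: the thiocarbonyl compound `C[CH:5]=[S:6]` and the sulfenic acid `C[S:1][OH:2]`. The new bond is H5-O2, which places the hydrogen H5 on the oxygen. H5-C5 breaks, and S6-S1 breaks as well, which separates the two molecules of the product side. C5-S6 rises to a double bond, and S1-O2 drops to a single bond. At the transition state, H5, C5, S6, S1 and O2 form a ring of five atoms. S1 is drawn as a stereocentre in the reactant, and the sulfenic acid carries no such mark. Beyond the reacting atoms, C5 carries a methyl group and S1 carries another.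

The class is one in which one molecule becomes two; a single level serves throughout, B3LYP-D3(BJ)/def2-SVP in the gas phase, for geometries and harmonic frequencies too; the two reaction energies told here are taken between the separate, relaxed molecules of the two sides, as the product side's energy less the reactant side's. This step's reaction energy: 15.4 kcal/mol in electronic energy, 12.8 kcal/mol with zero-point energy; the correction is -2.6 kcal/mol. The correction is a change in zero-point energy, the energy that every vibration keeps even at absolute zero: one molecule ends as two, so some vibrations have turned into free motion, and the product side holds less zero-point energy. Across all classes, over 8,144 computed steps in which one molecule becomes two (none larger than 24 non-hydrogen atoms), the median of the corrections is -3.8 kcal/mol and four in five fall between -5.0 kcal/mol and -2.4 kcal/mol; for a step whose class is not counted, that gives: electronic reaction energy less 3.8 kcal/mol, margin 1.4 kcal/mol. In this class by itself 83 steps are counted: a median correction of -2.5 kcal/mol, with four in five from -2.8 kcal/mol to -2.0 kcal/mol; the step told here stands inside that range. On a further step of the class the estimate of the reaction energy with zero-point energy is its electronic reaction energy less 2.5 kcal/mol, give or take 0.5 kcal/mol (how far that range reaches from its median); neither margin says how accurate a reaction energy is at this level: each measures the spread of the correction. This step by the coarser rule: 11.6 kcal/mol, against 12.8 kcal/mol from the calculation, a gap of 1.2 kcal/mol, inside that rule's margin of 1.4 kcal/mol. By the class's rule the estimate is 15.4 kcal/mol less 2.5 kcal/mol, or 12.9 kcal/mol: a gap of 0.1 kcal/mol to the computed 12.8 kcal/mol, inside that rule's margin of 0.5 kcal/mol; on this step the class's rule is the closer of the two.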